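Two molecules stand at the start: `COC(=O)C[N+:4](=[CH2:9])[O-:3]` and `O=C(C(F)(F)F)[CH:5]=[CH2:8]`. In the dipole, N4 carries a formal positive charge and a methylene group that leads on to a methyl ester. O3 carries the formal negative charge, and C9 is a methylene end with hydrogens on it. In the alkene, C5 carries the trifluoroacetyl group, a ketone carbonyl bonded to a trifluoromethyl group, and C8 is a methylene end.

Which alkene carbon goes to which end of the dipole? Two answers are open. On one route C9-C5 forms and O3-C8 forms, drawn as `COC(=O)C[N+:4](=[CH2:9])[O-:3].O=C(C(F)(F)F)[CH:5]=[CH2:8]>>COC(=O)C[N:4]1[CH2:9][C@H:5](C(=O)C(F)(F)F)[CH2:8][O:3]1`. This puts the substituted carbon at carbon, bonded to C9 in the product `COC(=O)C[N:4]1[CH2:9][C@H:5](C(=O)C(F)(F)F)[CH2:8][O:3]1`. On the other route C9-C8 forms and O3-C5 forms, drawn as `COC(=O)C[N+:4](=[CH2:9])[O-:3].O=C(C(F)(F)F)[CH:5]=[CH2:8]>>COC(=O)C[N:4]1[CH2:9][CH2:8][C@@H:5](C(=O)C(F)(F)F)[O:3]1`. Here the substituted carbon stands at oxygen, bonded to O3 in the product `COC(=O)C[N:4]1[CH2:9][CH2:8][C@@H:5](C(=O)C(F)(F)F)[O:3]1`. On either route C5-C8 drops to a single bond, and C9-N4 drops to a single bond as well. Each product is a ring of five atoms.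

Each route then divides by name. In an endo path the trifluoroacetyl group points to the side of the dipole's middle atom, and in an exo path it points away. One pair of molecules thus has four paths: endo and exo with the substituted carbon at carbon, endo and exo with the substituted carbon at oxygen.

What should the structures alone lead one to expect? The forecaster judged that the alkene was so electron-poor that the filled orbital of the dipole and the empty orbital of the alkene would govern the reaction. The forecaster expected the largest lobe of the empty orbital on C8 and the largest lobe of the filled orbital on O3. The forecaster reasoned that this pairing would favour forming O3-C8 and C9-C5. The forecaster thought that oxygen attacking C5 would be less well matched, and that both paths with the substituted carbon at oxygen would lie higher. The forecaster reasoned that an endo arrangement would bring the acyl carbonyl oxygen over the positively polarised nitrogen, and that this contact would be stabilising. Endo should therefore lie below exo in each pair. The forecaster expected that the choice of alkene carbon would outweigh the choice of endo or exo, and that the barriers would rise from endo carbon through exo carbon and endo oxygen to exo oxygen.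

Energies are given in electronic energy at ωB97M-V/def2-TZVP//B3LYP-D3(BJ)/def2-SVP in the gas phase, unless something else is named, and a barrier is counted from the separated molecules. The blind forecast that the barriers would rise in the order the endo substituted carbon at carbon path, the exo substituted carbon at carbon path, the endo substituted carbon at oxygen path and the exo substituted carbon at oxygen path does not hold: in rising order of the barrier in electronic energy above the separated molecules at ωB97M-V/def2-TZVP//B3LYP-D3(BJ)/def2-SVP in the gas phase: the endo substituted carbon at carbon path, -1.1 kcal/mol; the endo substituted carbon at oxygen path, 0.1 kcal/mol; the exo substituted carbon at carbon path, 2.5 kcal/mol; the exo substituted carbon at oxygen path, 4.5 kcal/mol.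

What do the four transition states look like? The calculation finds 2.40 Å for C9-C5 and 1.79 Å for O3-C8 at the transition state of the endo substituted carbon at carbon path. Then come 2.04 Å for C9-C8 and 2.37 Å for O3-C5 at the transition state of the exo substituted carbon at oxygen path and 2.02 Å for C9-C8 and 2.39 Å for O3-C5 at the transition state of the endo substituted carbon at oxygen path. The optimised structure of the remaining path has 2.38 Å for C9-C5 and 1.89 Å for O3-C8 at the transition state of the exo substituted carbon at carbon path.

Now the two endo paths, one from each route. At ωB97M-V/def2-TZVP, the endo substituted carbon at carbon path is favoured over the endo substituted carbon at oxygen path, of the paths computed. Of the levels tried, only a minority name the same winner. The barrier in electronic energy above the separated molecules at ωB97M-V/def2-TZVP//B3LYP-D3(BJ)/def2-SVP in the gas phase of the endo substituted carbon at oxygen path lies 1.2 kcal/mol above that of the endo substituted carbon at carbon path. Within the route that puts the substituted carbon at carbon, the barrier in electronic energy above the separated molecules at ωB97M-V/def2-TZVP//B3LYP-D3(BJ)/def2-SVP in the gas phase of the exo substituted carbon at carbon path lies 3.6 kcal/mol above that of the endo substituted carbon at carbon path.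

What sets the transition states apart? By bond order is meant the Wiberg bond order in the IAO basis, at B3LYP-D3(BJ)/def2-SVP. On that measure, on average the two forming bonds stand at 40% of their change in bond order at the transition state of the endo substituted carbon at carbon path. In the same way, on average the two forming bonds stand at 35% of their change in bond order at the transition state of the exo substituted carbon at oxygen path, and on average the two forming bonds stand at 32% of their change in bond order at the transition state of the endo substituted carbon at oxygen path. For the remaining path, on average the two forming bonds stand at 37% of their change in bond order at the transition state of the exo substituted carbon at carbon path. The transition state is early in all four paths.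

Which of the two forming bonds has moved on at a given saddle point? At the transition state of the endo substituted carbon at carbon path, C9-C5 is less advanced than O3-C8. At the transition state of the exo substituted carbon at oxygen path, C9-C8 is further along than O3-C5. At the transition state of the endo substituted carbon at oxygen path, C9-C8 is further along than O3-C5. Set side by side, in rising order of the synchronicity at the transition state: the endo substituted carbon at oxygen path, 0.55; the endo substituted carbon at carbon path, 0.61; the exo substituted carbon at oxygen path, 0.67; the exo substituted carbon at carbon path, 0.73.

And the products themselves? In rising order of the reaction energy in electronic energy between the separate, relaxed molecules of the two sides at ωB97M-V/def2-TZVP//B3LYP-D3(BJ)/def2-SVP in the gas phase: the exo substituted carbon at carbon path, -35.2 kcal/mol, and the exo substituted carbon at oxygen path, -34.8 kcal/mol, and the endo substituted carbon at carbon path, -34.7 kcal/mol, and the endo substituted carbon at oxygen path, -34.4 kcal/mol, about the same.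

One further set of barriers stands beside these, beginning with a barrier on the endo substituted carbon at carbon path of -7.2 kcal/mol in electronic energy above the separated molecules at B3LYP-D3(BJ)/def2-SVP in the gas phase. Then comes a barrier on the exo substituted carbon at oxygen path of -3.0 kcal/mol in electronic energy above the separated molecules at B3LYP-D3(BJ)/def2-SVP in the gas phase. Next stands a barrier on the endo substituted carbon at oxygen path of -8.4 kcal/mol in electronic energy above the separated molecules at B3LYP-D3(BJ)/def2-SVP in the gas phase. The set closes with a barrier on the exo substituted carbon at carbon path of -2.5 kcal/mol in electronic energy above the separated molecules at B3LYP-D3(BJ)/def2-SVP in the gas phase.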